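Notes to self on the fragmentation of `CC(C)=NCC(N)O` into `NC=O` and `C=NC(C)C`. The forecaster thought at once of a hydrogen handed round a ring while the carbon skeleton comes apart. Before going through that reasoning, here is what the drawing says. The labelled reaction is `C[C:7](C)=[N:8][CH2:6][CH:4](N)[OH:1]>>N[CH:4]=[O:1].C[CH:7](C)[N:8]=[CH2:6]`. H1 sits on O1, O1 on C4, C4 on C6, C6 on N8, and N8 is doubly bonded to C7, which carries two methyl groups. C4 also carries an amino group. In the step, O1-H1 breaks, C4-C6 breaks and C7-H1 forms. C4-O1 rises to a double bond, C6-N8 rises to a double bond, and C7-N8 drops to a single bond. The reacting atoms form a ring of six atoms at the transition state.

Now the forecast. The forecaster reasoned that the amino group on C4 should ease the step, since the fragment that leaves is an amide. It thought that the nitrogen lone pair would help push C6 away. The forecaster argued that N8 would take up the shifting electron pair more readily than a carbon in that place. It also assumed that the two methyl groups would make C7 more willing to receive the hydrogen (probably a mistake, since they crowd that carbon and stabilise its double bond). Against this, the forecaster judged a transfer of hydrogen from oxygen to carbon across such a ring to be demanding, and its barrier guess was set on that balance. For the geometry, the forecaster pictured H1 roughly midway. It expected the distance to C7 to be the longer of the two, because a bond from carbon to hydrogen is longer by nature. The carbon-carbon bond should be stretched but still partly there, so the forecaster expected a central transition state.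

On to the optimised saddle point, which has a single imaginary frequency of 1261i cm-1. H1 starts with an O1-H1 distance of 0.97 Å at the reactant end of the path and ends with a C7-H1 distance of 1.10 Å at the product end of the path. On the receiving side, the saddle point has a C7-H1 distance of 1.46 Å at the transition state. The forecast of 1.42 Å for C7-H1 was 0.04 Å too short, which counts as a hit. On the giving side, H1 stands at an O1-H1 distance of 1.16 Å. For this bond, the forecast of 1.22 Å for O1-H1 was 0.06 Å too long, which counts as a hit. The skeleton bond goes from a C4-C6 distance of 1.55 Å at the reactant end of the path to a C4-C6 distance of 2.25 Å at the transition state.

A convention before the bond orders: by bond order is meant the Wiberg bond order in the IAO basis, by charge the IAO charge, at B3LYP-D3(BJ)/def2-SVP. How far has each bond come? C7-H1 has covered 35% of the way to its product bond order at the transition state. O1-H1 has covered 41% of the way to its product bond order. C4-C6 has covered 64% of the way to its product bond order, and C4-C6 is further along than C7-H1 at the transition state. On average the three forming and breaking bonds stand at 46% of their change in bond order at the transition state. As to where the saddle point lies, the blind forecast that the transition state would be central holds: this is a central transition state. One more note on the motion: of the stretching of the three forming and breaking bonds in the imaginary mode, C4-C6 makes up 2%.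

Last, the energies, with the convention up front: unless something else is named, an energy here is an electronic energy at ωB97M-V/def2-TZVP on geometries from B3LYP-D3(BJ)/def2-SVP in the gas phase, and a barrier is counted from the minimum at the reactant end of the path. The two ends of the path are separated by a reaction energy of -0.4 kcal/mol in electronic energy between the minima at the two ends of the path at ωB97M-V/def2-TZVP//B3LYP-D3(BJ)/def2-SVP in the gas phase. The geometry level itself yields a barrier of 37.9 kcal/mol in electronic energy above the minimum at the reactant end of the path at B3LYP-D3(BJ)/def2-SVP in the gas phase. A second functional on the same geometries yields a barrier of 46.7 kcal/mol in electronic energy above the minimum at the reactant end of the path at M06-2X/def2-TZVP//B3LYP-D3(BJ)/def2-SVP in the gas phase. The reference value is a barrier of 48.3 kcal/mol in electronic energy above the minimum at the reactant end of the path at ωB97M-V/def2-TZVP//B3LYP-D3(BJ)/def2-SVP in the gas phase. The blind forecast of 34.0 kcal/mol for the barrier in electronic energy above the minimum at the reactant end of the path at ωB97M-V/def2-TZVP//B3LYP-D3(BJ)/def2-SVP in the gas phase was 14.3 kcal/mol too low.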